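How high is the barrier of this step, when one saddle point seems to carry so many different numbers?

Let us begin with what sits around the reacting atoms: `C[Si](C)(C)/[C:6](=[CH:8]/[CH:3]=[N:4]/C)[CH3:5]>>C[Si](C)(C)[C:6](/[CH:8]=[CH:3]\[NH:4]C)=[CH2:5]`. C6 carries the trimethylsilyl group and the methyl carbon C5, and N4 carries a methyl group of its own. H5 starts on C5. The bond H5-C5 breaks and the new bond H5-N4 forms. Along the chain, C5-C6 rises to a double bond, C6-C8 drops to a single bond, C8-C3 rises to a double bond and C3-N4 drops to a single bond.

As drawn, from left to right, this step is a [1,5] sigmatropic shift of hydrogen from a methyl group, cis to the imine carbon and facing the lone pair of nitrogen, to the nitrogen of a 1-azadiene, giving a dienamine.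

From the structures alone, a forecaster would weigh two questions. The forecaster reasoned that the strong carbon-hydrogen bond of the methyl group would resist the shift. It reasoned that the tight geometry and the distance travelled by the hydrogen would add to the barrier. It judged that the trimethylsilyl group should help only a little. On the energy of the step, the forecaster reasoned that the product would trade the imine double bond for a carbon-carbon double bond and a nitrogen-hydrogen bond. It thought that such a tautomerization should normally be somewhat uphill. Conjugation with the nitrogen lone pair should compensate in part, and the less substituted alkene should add a further penalty. The forecaster concluded that the step should be mildly endothermic.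

One convention comes before any energy: here the level is ωB97M-V/def2-TZVP//B3LYP-D3(BJ)/def2-SVP in the gas phase, energies are told in electronic energy and a barrier is measured from the reactant at its lowest located minimum, save where something else is named. The calculation gives a barrier of 29.7 kcal/mol above the reactant at its lowest located minimum, in electronic energy at ωB97M-V/def2-TZVP//B3LYP-D3(BJ)/def2-SVP in the gas phase. The blind forecast of 33.0 kcal/mol for the barrier in electronic energy above the reactant at its lowest located minimum at ωB97M-V/def2-TZVP//B3LYP-D3(BJ)/def2-SVP in the gas phase lies 3.3 kcal/mol over the calculated value.

Now we climb the ladder of energies. The next rung is a barrier of 27.0 kcal/mol above the reactant at its lowest located minimum, in electronic energy with zero-point energy at ωB97M-V/def2-TZVP//B3LYP-D3(BJ)/def2-SVP in the gas phase. The enthalpy of activation is the difference in enthalpy between the saddle point and the reactant, where each enthalpy takes the electronic energy, the zero-point energy, the thermal energy and the pressure-volume term. Its rung is a barrier of 26.4 kcal/mol above the reactant at its lowest located minimum, in enthalpy at ωB97M-V/def2-TZVP//B3LYP-D3(BJ)/def2-SVP in the gas phase. Free energy brings a barrier of 27.6 kcal/mol above the reactant at its lowest located minimum, in free energy (harmonic, 1 atm) at ωB97M-V/def2-TZVP//B3LYP-D3(BJ)/def2-SVP in the gas phase. The treatment of low modes brings a barrier of 27.6 kcal/mol above the reactant at its lowest located minimum, in free energy (low modes after Grimme, 1 atm) at ωB97M-V/def2-TZVP//B3LYP-D3(BJ)/def2-SVP in the gas phase. The other standard state brings a barrier of 27.6 kcal/mol above the reactant at its lowest located minimum, in free energy (harmonic, 1 M) at ωB97M-V/def2-TZVP//B3LYP-D3(BJ)/def2-SVP in the gas phase.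

Next, keep the geometries and change the method: the barrier in electronic energy above the reactant at its lowest located minimum in the gas phase, always with the saddle point and the minima on both sides as optimised at B3LYP-D3(BJ)/def2-SVP, comes to 25.7 kcal/mol at B3LYP-D3(BJ)/def2-SVP, 28.7 kcal/mol at M06-2X/6-311+G(d,p), 23.7 kcal/mol at PBE0-D3(BJ)/def2-SVP, 25.0 kcal/mol at PBE0-D3(BJ)/def2-TZVP and 29.7 kcal/mol at ωB97M-V/def2-TZVP. Taking two methods in turn, with B3LYP-D3(BJ)/def2-SVP as the reference, M06-2X/6-311+G(d,p)//B3LYP-D3(BJ)/def2-SVP gives a barrier, counted from the reactant at its lowest located minimum, that is 3.0 kcal/mol higher, in electronic energy in the gas phase. Next, with B3LYP-D3(BJ)/def2-SVP as the reference, PBE0-D3(BJ)/def2-SVP//B3LYP-D3(BJ)/def2-SVP gives a barrier, counted from the reactant at its lowest located minimum, that is 2.0 kcal/mol lower, in electronic energy in the gas phase.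

Solvent comes last, with one entry for each of two solvents: the barrier, counted from the reactant at its lowest located minimum, moves by 0.0 kcal/mol on the way from the gas phase into the SMD (solvation model based on density) continuum model of acetonitrile, at B3LYP-D3(BJ)/def2-SVP, in electronic energy: the two values count as about the same, and the barrier, counted from the reactant at its lowest located minimum, moves by 0.0 kcal/mol on the way from the gas phase into the SMD (solvation model based on density) continuum model of toluene, at B3LYP-D3(BJ)/def2-SVP, in electronic energy: the two values count as about the same.

Where does the step lead? The path ends with a reaction energy that comes to 3.3 kcal/mol between the minima at the two ends of the path, in electronic energy at ωB97M-V/def2-TZVP//B3LYP-D3(BJ)/def2-SVP in the gas phase. The blind forecast of 5.0 kcal/mol for the reaction energy in electronic energy between the reactant and the product, each at its lowest located minimum at ωB97M-V/def2-TZVP//B3LYP-D3(BJ)/def2-SVP in the gas phase lies 1.7 kcal/mol over the calculated value and counts as a hit.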